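Look first at the bonds that change here: `CC(C)S(=O)(=O)N1CCC(CCC[C:1](c2ncco2)=[O:4])CC1.[FeH2:8]<-1<-2(<-[P:6](C(C)C)(CC[NH:3]1CC[P:9]2(C(C)C)C(C)C)C(C)C)<-[C-]#[O+]>>CC(C)S(=O)(=O)N1CCC(CCC[C@H:1](c2ncco2)[O-:4])CC1.[FeH+:8]<-1<-2(<-[C-]#[O+])<-[P:6](C(C)C)(C(C)C)CC[NH:3]1CC[P:9]2(C(C)C)C(C)C`. As the drawing has it, C1-H8a forms, and Fe8-H8a breaks. In kind, the step is a hydride transfer from iron to a carbonyl carbon, which gives an ion pair. At the start the two drawn molecules lie together as a single complex. The neural network potential OrbMol v2 provided energies and structures. The ligands of Fe8 at the start include carbon monoxide and an amine pincer with two diisopropylphosphino arms, and the hydrides H8b and H8a complete the set. In the drawing an arrow marks a bond for which the ligand gives both electrons. The ketone carbon C1 carries an oxazole ring, and its chain ends in an isopropylsulfonyl piperidine. The complex was taken as a singlet at all three points.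

The forecaster saw the drawing, the kind of step, the method and a note on the starting form, and no number. The forecaster judged H8a very hydridic, its bond to Fe8 weakened by the strongly donating hydride H8b opposite, with the electron-rich phosphine arms adding to the push and the single carbon monoxide only partly offsetting it. It reasoned that the electron-poor oxazole ring on the carbonyl made C1 unusually electrophilic and could help carry the charge developing on O4, while the alkyl chain and remote sulfonyl piperidine did little beyond weak contacts. It took the amine N3-H3 as the key feature, expecting a hydrogen bond to O4 in the starting complex and then a tight hold on the forming alkoxide, which kept charge separation affordable in the gas phase. It expected H3 to stay on nitrogen and the product to be a contact ion pair, a cation with a vacant site held to the alkoxide. It judged that separating charge and opening a site on iron cost energy, largely repaid by the new carbon-hydrogen bond, the stabilised alkoxide and the electrostatic attraction, and it settled on a slightly uphill step. It reasoned that the activated hydride and pre-polarised carbonyl gave a modest barrier, and that a mildly uphill step put the saddle point central to slightly late.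

C1-H8a is 1.64 Å in the transition structure, and Fe8-H8a is 1.68 Å at the transition state. On C1-H8a at the saddle point the forecaster said 1.60 Å, which is 0.04 Å too short. The guess for Fe8-H8a in the transition state, 1.72 Å, proved 0.04 Å too long. O4···H3 comes to 2.03 Å at the saddle point, and at the saddle point N3-H3 is 1.03 Å. At the transition state O4-C1 is 1.24 Å. Fe8-N3 is 2.07 Å in the transition state, and Fe8-H8b is 1.53 Å at the saddle point. At the transition state Fe8-P6 is 2.21 Å, and at the saddle point Fe8-P9 reads 2.23 Å. Bond lengths at the start and the end are left out, as too few were checked. It is not drawn, but at the end H8a is still held by Fe8 as well. H3 stays on N3, and at the end it holds O4 in an ion pair, and its own move was not followed.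

OrbMol v2 imitates ωB97M-V/def2-TZVPD, and a small network trained at this level on like steps corrected its electronic energies. Zero-point energy is missing from the electronic energies, while a hydrogen moves in this step. Gas-phase electronic energy is meant, measured from the starting minimum. The path passes through a saddle point 10.8 kcal/mol above the start. A single arrangement and conformer of the partners was followed, and a lower one is not ruled out. The forecast of 10.0 kcal/mol for the barrier was 0.8 kcal/mol too low. The step ends 5.1 kcal/mol above its start. The end form faces 5.7 kcal/mol for the reverse step. The guess for end minus start, 4.0 kcal/mol, came out 1.1 kcal/mol too low. Just this one step of the cycle was computed.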